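Frontier orbitals open the reading of this step, drawn as `CC[N:9]=[N+:2]=[N-:7].Clc1cccc([C:5]#[N:8])c1>>CC[n:9]1[n:2][n:7][n:8][c:5]1-c1cccc(Cl)c1`. Partner A is `CC[N:9]=[N+:2]=[N-:7]`, which bears N2, N7 and N9, and partner B is `[N:8]#[C:5]c1cccc(Cl)c1`, which bears C5 and N8. Partner A brings the HOMO of partner A at -7.0 eV at B3LYP-D3(BJ)/def2-SVP and the LUMO of partner A at -0.7 eV at B3LYP-D3(BJ)/def2-SVP. Partner B brings the HOMO of partner B at -7.4 eV at B3LYP-D3(BJ)/def2-SVP and the LUMO of partner B at -1.9 eV at B3LYP-D3(BJ)/def2-SVP.

Each partner can offer its filled orbital to the empty orbital of the other, and that makes two pairings to compare. Which of them has the narrower gap? The gap from the HOMO of partner B to the LUMO of partner A at B3LYP-D3(BJ)/def2-SVP, 6.7 eV, is larger than the gap from the HOMO of partner A to the LUMO of partner B at B3LYP-D3(BJ)/def2-SVP, 5.0 eV.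

Which way does charge travel once the two molecules meet? The charges are IAO charges and the bond orders are of Wiberg's kind, in the IAO basis, at B3LYP-D3(BJ)/def2-SVP. In the calculation, partner A has given up 0.09 e of charge at the transition state, and partner B has taken up 0.09 e of charge at the transition state.

What has to change in the drawn structures? As drawn, from left to right, this step is a 1,3-dipolar cycloaddition of an organic azide to a cyano group. Two bonds form, N9-C5 and N7-N8. The product holds a ring of five atoms. The ethyl group stays on N9, and C5 keeps its benzene ring, which carries the chlorine atom in the meta position. Do the new bonds take shape in one stage or in several, and how far have they come at the saddle point?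

Along the path the bonds change in one stage. The optimised saddle point has lengths of 1.93 Å for N9-C5 and 2.10 Å for N7-N8 at the transition state. The same two bonds end up with N9-C5 measuring 1.36 Å at the product end of the path and N7-N8 measuring 1.34 Å.

How does this look in bond orders? The bond order of N9-C5 at the transition state, 0.41, and that of N7-N8, 0.36, are about the same. On average the two forming bonds stand at 30% of their change in bond order at the transition state, and the transition state is early. The links already present in the partners stand at N9-N2 with a bond order of 1.39 at the transition state, N2-N7 with a bond order of 2.13 and C5-N8 with a bond order of 2.43.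

How high is this saddle point? Here the level is ωB97M-V/def2-TZVP//B3LYP-D3(BJ)/def2-SVP in the gas phase, energies are told in electronic energy and a barrier is measured from the complex of the two partners, save where something else is named. The climb comes out as a 29.0 kcal/mol barrier at ωB97M-V/def2-TZVP//B3LYP-D3(BJ)/def2-SVP in the gas phase, in electronic energy, above the complex of the two partners.

What does it cost to bend each molecule into its shape at the saddle point? The electronic distortion energy of partner B at B3LYP-D3(BJ)/def2-SVP in the gas phase, 11.3 kcal/mol, is smaller than that of partner A, 23.3 kcal/mol. Against this cost stands an electronic interaction energy of -15.1 kcal/mol between the two distorted partners at the transition state at B3LYP-D3(BJ)/def2-SVP in the gas phase.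

Where does the step end, once the ring has closed? Next comes a -30.1 kcal/mol reaction energy at ωB97M-V/def2-TZVP//B3LYP-D3(BJ)/def2-SVP in the gas phase, in electronic energy, between the minima at the two ends of the path.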